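What does the barrier do when a 2-furyl group on the aldehyde gives way to a 2-fluorophenyl group? I start with the drawing: `CO[c:5]1o[cH:3][cH:2][cH:8]1.c1coc(C[CH:1]=[O:7])c1>>CO[C@@:5]12O[C@@H:3]([CH:2]=[CH:8]1)[C@@H:1](Cc1ccco1)[O:7]2`. That is the 2-furyl member, where `COc1ccco1` meets the aldehyde `O=CCc1ccco1`. In the 2-fluorophenyl member the aldehyde is `O=CCc1ccccc1F`, and the methoxyfuran stays as it was.

Now I read off the bonds. Two bonds form: C3-C1 and C5-O7. C1-O7 drops to a single bond. C2-C8 rises to a double bond. C3-C2 and C8-C5 drop to single bonds.

Where does the change sit? C1 is the carbonyl carbon. It carries a methylene carbon, and the varied ring hangs on that methylene. The change therefore sits on no reacting atom, but on a neighbour of one.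

I have three questions. Does the barrier move at all? Do the new bonds register the change? Where does the step end?

I need energies now. What follows is electronic energy at ωB97M-V/def2-TZVP on geometries from B3LYP-D3(BJ)/def2-SVP in the gas phase, with each barrier counted from the separated molecules, wherever nothing else is named. The 2-furyl member has a barrier for the 2-furyl member of 12.0 kcal/mol in electronic energy above the separated molecules at ωB97M-V/def2-TZVP//B3LYP-D3(BJ)/def2-SVP in the gas phase. The 2-fluorophenyl member has a barrier for the 2-fluorophenyl member of 13.0 kcal/mol in electronic energy above the separated molecules at ωB97M-V/def2-TZVP//B3LYP-D3(BJ)/def2-SVP in the gas phase. Setting the two side by side, the barrier in electronic energy above the separated molecules at ωB97M-V/def2-TZVP//B3LYP-D3(BJ)/def2-SVP in the gas phase of the 2-fluorophenyl member lies 1.1 kcal/mol above that of the 2-furyl member.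

Next I look at each transition state. By bond order is meant the Wiberg bond order in the IAO basis, by charge the IAO charge, at B3LYP-D3(BJ)/def2-SVP. The methylene carrying the varied ring is bonded to C1. The bond to ask about is C3-C1, and beside it stands C5-O7. Which of the two has come further? In the calculation, at the transition state of the 2-furyl member, C3-C1 is further along than C5-O7. Turning to the fluorinated ring, at the transition state of the 2-fluorophenyl member, C3-C1 is further along than C5-O7.

Where on the path does the saddle point stand? The transition state is central in both members.

What about the progress of the new bonds, the charges on the four reacting atoms, and the evenness of the bond changes? The two members are about the same in the mean share of their change in bond order that the two forming bonds have made, the charge on C3, the charge on C5, the charge on C1, the charge on O7 and the synchronicity, all at the transition state.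

That leaves the end of the step. The 2-furyl member closes to `CO[C@]12C=C[C@H](O1)[C@@H](Cc1ccco1)O2`, and the 2-fluorophenyl member closes to `CO[C@@]12C=C[C@@H](O1)[C@H](Cc1ccccc1F)O2`. The reaction energy in electronic energy between the separate, relaxed molecules of the two sides at ωB97M-V/def2-TZVP//B3LYP-D3(BJ)/def2-SVP in the gas phase for the 2-fluorophenyl member, -7.4 kcal/mol, is higher than that for the 2-furyl member, -8.5 kcal/mol.

One last look, at the method that made the geometries: the barrier in electronic energy above the separated molecules at B3LYP-D3(BJ)/def2-SVP in the gas phase for the 2-furyl member, 9.9 kcal/mol, and that for the 2-fluorophenyl member, 10.1 kcal/mol, are about the same.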